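Take the bonds that have to be made and broken, and read them off the step as drawn: `C[C@]1([N+](=O)[O-])C[C@@:6]2(C)[N:9]=[CH:2][C@@H:1]1[N:4]=[N:3]2>>C[C@]1([N+](=O)[O-])C[C:6](C)=[N:9][CH:2]=[CH:1]1.[N:4]#[N:3]`. What breaks? C6-N3 breaks and N4-C1 breaks, and those are the only two bonds lost outright. What is made? No pair of atoms that stood apart in the reactant ends up bonded, so the list of new bonds is empty; everything else is a change of order among bonds already there.

Let us walk around the reactant, `C[C@:6]12C[C@](C)([N+](=O)[O-])[C@H:1]([CH:2]=[N:9]1)[N:4]=[N:3]2`, so that you can see where those atoms stand. C6 carries a methyl group and is tied to a methylene carbon, to N9 and to N3. C1 carries a hydrogen and is tied to C2, to N4 and to a quaternary carbon, and that carbon bears a methyl group and a nitro group. How many paths lead from C6 to C1? Three, each with two atoms in it: N3 and N4 joined by a double bond, N9 and C2 joined by a double bond, and the methylene carbon with the quaternary carbon. So you are looking at a bicycle with two bridgehead atoms, C6 and C1.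

Now take away the bridge of N3 and N4. With C6-N3 and N4-C1 gone, N3 and N4 have only each other, and they leave as dinitrogen, `[N:4]#[N:3]`. What becomes of C6 and C1? C6-N9 rises to a double bond, C1-C2 rises to a double bond, C2-N9 drops to a single bond, and N3-N4 rises to a triple bond. The ring that remains has six atoms, C6, N9, C2, C1, the quaternary carbon and the methylene carbon, and you find it in `CC1=NC=C[C@@](C)([N+](=O)[O-])C1`. Nothing at the quaternary carbon changes as drawn. How high is the saddle point on the way there?

No structure was relaxed in a solvent: each number there rests on single points at the gas-phase geometries and is set against the gas phase; energies are electronic, at B3LYP-D3(BJ)/def2-SVP, the barrier counted from the minimum at the reactant end of the path; 0.5 kcal/mol or less counts as about the same. The calculation finds a barrier of 7.0 kcal/mol in the gas phase. The path in question runs from the bicycle with its N3-N4 bridge to the monocycle and dinitrogen. With the conductor-like model, acetonitrile raises the barrier by 1.3 kcal/mol; toluene raises it by 0.8 kcal/mol. With SMD, acetonitrile raises the barrier by 1.7 kcal/mol; toluene raises it by 0.8 kcal/mol. For each solvent the two continuum models, the conductor-like one and SMD, give barriers within 0.5 kcal/mol of each other. The charges are IAO charges. The labelled atoms are the bridgeheads C1 and C6 and the bridge atoms C2, N9, N3 and N4 of the bicycle as drawn: C6-N3 and N4-C1 break, C6-N9 and C1-C2 each rise to a double bond, C2-N9 drops to a single bond, and N3-N4 rises to a triple bond. At the transition state the labelled atoms bear about as much charge, signs aside, as at the reactant end of the path. In every 100 steps computed alike whose labelled atoms bear about as much charge, signs aside, at the transition state, acetonitrile in the conductor-like model lowers the barrier in 55, raises it in 12 and leaves it about the same in 33: this step belongs to the 12 with the higher barrier; in SMD acetonitrile raises this step's barrier.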